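Read off the drawn structures, the two partners of this cycloaddition carry closely related substituents. The azide `FC(F)(F)c1ccc([N:5]=[N+:8]=[N-:4])cc1` has its three nitrogen atoms in a chain: N5 is bonded to the aryl ring, N8 is the central atom with the formal positive charge, and N4 is the terminal atom with the formal negative charge. The aryl ring bears a trifluoromethyl group at the position opposite N5. The alkene `O=C(C(F)(F)F)[CH:7]=[CH2:3]` has an unsubstituted methylene end, C3, and a second olefinic carbon, C7, which carries one hydrogen and the trifluoroacetyl group. The carbonyl carbon is thus the direct neighbour of C7, and C3 has only hydrogen atoms beside it.

The product `O=C(C(F)(F)F)[C@H:7]1[N:4]=[N:8][N:5](c2ccc(C(F)(F)F)cc2)[CH2:3]1` is a ring of five atoms made up of N5, N8, N4, C7 and C3. Two bonds form: N5-C3 is a new bond between the aryl-bearing nitrogen and the methylene carbon, and N4-C7 is a new bond between the terminal nitrogen and the acyl-bearing carbon. C3-C7 drops to a single bond, and N5-N8 drops to a single bond, while the formal charges of the azide vanish in the drawing. C7 becomes a stereocentre. In the calculation the reacting atoms form a ring of five atoms at the saddle point, and the enone is s-trans.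

Several matters remain open once the drawing has been read. Does the path pass through one stage or through an intermediate? Where on the path does the transition state lie? How long are the two new bonds there, and how high is the energy? How complete are they at the product end of the path?

Two conventions are needed for what comes next. For the energies, what follows is electronic energy at B3LYP-D3(BJ)/def2-SVP in the gas phase wherever nothing else is named, with each barrier counted from the complex of the two partners. For the bonding, by bond order is meant the Wiberg bond order in the IAO basis, by charge the IAO charge.

On the course of the path, the path has a single stage. As to the location of the saddle point, judged by how far the bond changes have come, the transition state is early. The quantities to inspect at the top are the two nitrogen-carbon distances and their bond orders, N5-C3 at the methylene end and N4-C7 at the acyl-bearing end. In the computed path, 46% into the stretch of the path in which the bonds change, the electronic energy at B3LYP-D3(BJ)/def2-SVP in the gas phase stands at 15.5 kcal/mol above the complex of the two partners; N5-C3 is 2.01 Å long (bond order 0.42), N4-C7 is 2.24 Å long (0.31).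

This point defines the height of the climb, for which the geometry level yields a barrier in electronic energy above the complex of the two partners at B3LYP-D3(BJ)/def2-SVP in the gas phase that comes to 15.5 kcal/mol. A single-point evaluation on the same geometries returns a barrier in electronic energy above the complex of the two partners at ωB97M-V/def2-TZVP//B3LYP-D3(BJ)/def2-SVP in the gas phase that comes to 19.2 kcal/mol. What these two values show is the dependence of one computed barrier on the functional and basis chosen; nothing about a rate is shown by either.

How does each new bond progress through the stretch? For the methylene end, N5-C3 is half changed at 51% of the stretch of the path in which the bonds change. For the acyl-bearing end, N4-C7 is half changed at 60% of that stretch.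

Beyond the saddle point the thing to look at is the closing ring itself: the same two distances, the same two bond orders, and the position of the energy relative to the starting complex. Near the product end, 99% into the stretch of the path in which the bonds change, the electronic energy at B3LYP-D3(BJ)/def2-SVP in the gas phase stands at 11.3 kcal/mol below the complex of the two partners; N5-C3 is 1.51 Å long (bond order 0.93), N4-C7 is 1.62 Å long (0.89).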